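The bonds to be made and broken are read from `COC(=O)C[S:9][O:4][CH2:5][C:6]#[C:2]C(C)(C)C>>COC(=O)C[S@@:9](=[O:4])[C:2](C(C)(C)C)=[C:6]=[CH2:5]`: C2-S9 forms and C5-O4 breaks. As drawn, from left to right, this step is a [2,3]-sigmatropic rearrangement of a propargylic sulfenate to an allenyl sulfoxide. In the reactant `COC(=O)C[S:9][O:4][CH2:5][C:6]#[C:2]C(C)(C)C`, S9 carries two single bonds, one to O4 and one to a methylene group that leads on to a methyl ester. O4 links S9 to the methylene carbon C5, and C5 is joined to the alkyne carbon C6. The other alkyne carbon, C2, bears a tert-butyl group. At the saddle point the reacting atoms form a ring of five atoms. In the product `[CH2:5]=[C:6]=[C:2]([S@:9](=[O:4])CC(=O)OC)C(C)(C)C`, the new C2-S9 bond joins the sulfur to the former alkyne carbon, and O4 is bonded to S9 alone. O4-S9 rises to a double bond, and S9 is now a stereocentre bearing O4, C2 and the methylene group of the ester side chain. C6-C5 rises to a double bond and the C2-C6 triple bond drops to a double bond. These two double bonds make up the allene, with a terminal methylene at C5 and with C2 bearing the tert-butyl group and S9. On geometries from B3LYP-D3(BJ)/def2-SVP throughout: electronic energies in the gas phase, with barriers from the reactant at its lowest located minimum. This step's barrier reads 21.6 kcal/mol at B3LYP-D3(BJ)/def2-SVP and 23.0 kcal/mol at ωB97M-V/def2-TZVP, a move by +1.4 kcal/mol. In its class the 138 steps computed alike have a median move of +1.5 kcal/mol; between -0.5 kcal/mol and +4.0 kcal/mol fall eight of ten moves: this step lies inside that span. The median move of the class, +1.5 kcal/mol, falls short of the allowance in size, so the allowance weighs more; for a next step computed alike expect the barrier at ωB97M-V/def2-TZVP within 2.5 kcal/mol of its barrier at B3LYP-D3(BJ)/def2-SVP plus the class's median: eight of ten or more of the steps counted came within the allowance. If nothing is added, this step's barrier at B3LYP-D3(BJ)/def2-SVP is 1.4 kcal/mol off the one at ωB97M-V/def2-TZVP; adding the median gives 23.1 kcal/mol and leaves 0.1 kcal/mol: within the allowance. The 138 steps counted include this step.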